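`C[C:2](=[O:1])[C:10](C(F)F)=[C:9]=[O:6].C[C:4]#[C:5]C`

The bonds to be made are O1-C4 and C9-C5 in `C[C:2](=[O:1])[C:10](C(F)F)=[C:9]=[O:6].C[C:4]#[C:5]C>>C[c:2]1[o:1][c:4](C)[c:5](C)[c:9](=[O:6])[c:10]1C(F)F`, and none has to be broken outright. As drawn, from left to right, this step is a [4+2] cycloaddition of an alpha-oxoketene with an alkyne to a 4H-pyran-4-one. O1 is the oxygen of the acetyl carbonyl on C2. C9 is the ketene carbon that carries O6, and it is joined to C10, which bears the difluoromethyl group. C4 and C5 are the two carbons of the alkyne. The product `C[c:4]1[o:1][c:2](C)[c:10](C(F)F)[c:9](=[O:6])[c:5]1C` holds a six-membered ring. Along the path O1-C2 and C10-C9 each drop to a single bond, C4-C5 drops from a triple to a double bond, and C2-C10 rises to a double bond.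

How high is the barrier of this step? Which number earns that name once the kind of energy changes, and where does the count begin?

To fix the terms, the level is ωB97M-V/def2-TZVP//B3LYP-D3(BJ)/def2-SVP in the gas phase and the energies are given in electronic energy, unless something else is named; a barrier is counted from the separated molecules. The step has a barrier in electronic energy above the separated molecules at ωB97M-V/def2-TZVP//B3LYP-D3(BJ)/def2-SVP in the gas phase that comes to 18.3 kcal/mol. Zero-point energy enters next, and the step then has a barrier in electronic energy with zero-point energy above the separated molecules at ωB97M-V/def2-TZVP//B3LYP-D3(BJ)/def2-SVP in the gas phase that comes to 19.6 kcal/mol. As a shift, going from electronic energy to electronic energy with zero-point energy at B3LYP-D3(BJ)/def2-SVP in the gas phase raises the barrier, counted from the separated molecules, by 1.3 kcal/mol. Enthalpy comes next, with a barrier in enthalpy above the separated molecules at ωB97M-V/def2-TZVP//B3LYP-D3(BJ)/def2-SVP in the gas phase that comes to 18.6 kcal/mol. Going from electronic energy to enthalpy at B3LYP-D3(BJ)/def2-SVP in the gas phase moves the barrier, counted from the separated molecules, by 0.3 kcal/mol, which counts as about the same.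

The free energy of activation is the difference in Gibbs free energy between the transition state and the state from which the count starts, at a given temperature and standard state. In this kind of energy the saddle point has a barrier in free energy (harmonic, 1 atm) above the separated molecules at ωB97M-V/def2-TZVP//B3LYP-D3(BJ)/def2-SVP in the gas phase that comes to 34.9 kcal/mol. Put as a shift, going from electronic energy to free energy (harmonic, 1 atm) at B3LYP-D3(BJ)/def2-SVP in the gas phase raises the barrier, counted from the separated molecules, by 16.6 kcal/mol. Low modes need a treatment of their own, and the one after Grimme gives a barrier in free energy (low modes after Grimme, 1 atm) above the separated molecules at ωB97M-V/def2-TZVP//B3LYP-D3(BJ)/def2-SVP in the gas phase that comes to 33.4 kcal/mol. The standard state comes next. With the harmonic treatment it gives a barrier in free energy (harmonic, 1 M) above the separated molecules at ωB97M-V/def2-TZVP//B3LYP-D3(BJ)/def2-SVP in the gas phase that comes to 33.0 kcal/mol. With the low modes after Grimme it gives a barrier in free energy (low modes after Grimme, 1 M) above the separated molecules at ωB97M-V/def2-TZVP//B3LYP-D3(BJ)/def2-SVP in the gas phase that comes to 31.5 kcal/mol.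

From where is the barrier counted? Every number so far starts from the separated molecules. The two molecules also form a complex at the reactant end of the path, and that complex is a zero of its own. That zero gives a barrier in electronic energy above the complex of the two partners at ωB97M-V/def2-TZVP//B3LYP-D3(BJ)/def2-SVP in the gas phase that comes to 22.9 kcal/mol. The free-energy count on that zero shows a barrier in free energy (harmonic, 1 atm) above the complex of the two partners at ωB97M-V/def2-TZVP//B3LYP-D3(BJ)/def2-SVP in the gas phase that comes to 26.2 kcal/mol. The treatment after Grimme shows a barrier in free energy (low modes after Grimme, 1 atm) above the complex of the two partners at ωB97M-V/def2-TZVP//B3LYP-D3(BJ)/def2-SVP in the gas phase that comes to 24.9 kcal/mol. Counted from the complex of the two partners the barrier in electronic energy at B3LYP-D3(BJ)/def2-SVP in the gas phase is 6.7 kcal/mol higher than counted from the separated molecules. Keep basis-set superposition in mind: with a double-zeta basis, partners that sit close use each other's basis functions, so the complex and the saddle point both come out a few kcal/mol too low relative to the separated molecules.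

The step shows a reaction energy in electronic energy between the minima at the two ends of the path at B3LYP-D3(BJ)/def2-SVP in the gas phase that comes to -57.5 kcal/mol. The path shows a reaction energy in electronic energy between the minima at the two ends of the path at ωB97M-V/def2-TZVP//B3LYP-D3(BJ)/def2-SVP in the gas phase that comes to -54.3 kcal/mol.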